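In `CCc1cccc([C:1]#[N+:9][S-:8])c1`, C1 carries a benzene ring, and that ring holds an ethyl group meta to C1. The benzene ring is the only substituent on C1, and the ethyl group stands on a ring carbon that is bonded to none of the reacting atoms. C1 is triple-bonded to N9, which bears a formal positive charge. N9 is joined in turn to S8, which bears a formal negative charge and ends the chain with no substituent of its own. The other reactant, `Cl[C:7]#[CH:4]`, is chloroethyne: two carbons joined by a triple bond, with a chlorine atom on C7 and a hydrogen atom on C4. The reaction as a whole is `CCc1cccc([C:1]#[N+:9][S-:8])c1.Cl[C:7]#[CH:4]>>CCc1cccc(-[c:1]2[n:9][s:8][c:7](Cl)[cH:4]2)c1`. C1-C4 forms between the aryl-bearing carbon and the hydrogen-bearing carbon, and S8-C7 forms between the sulfur end of the chain and the chlorine-bearing carbon. The product, `CCc1cccc(-[c:1]2[n:9][s:8][c:7](Cl)[cH:4]2)c1`, is an isothiazole, a five-membered ring of three carbons, one nitrogen and one sulfur. Read around this ring, the atoms run C1, N9, S8, C7, C4 and back to C1. C1-N9 and C4-C7, both triple as drawn in the reactants, stand in the product as ring bonds and are no longer triple. Every substituent stays on its atom. The aryl group remains on C1, now a ring carbon flanked by N9 and C4, and its ethyl group remains meta to C1. The chlorine atom remains on C7, flanked by S8 and C4, and the hydrogen atom remains on C4, between the two carbons that carry the substituents. N9 and S8 stay directly bonded, and the formal charges of the chain are absent from the neutral ring as drawn.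

41 reactions that we have computed ourselves make up a card of this reaction's class: each, as drawn, a 1,3-dipolar cycloaddition of a nitrile sulfide to an alkyne, each with a path that joins its two ends; all of them are computed here along the path that bonds the substituted carbon of the alkyne to the sulfur end of the dipole, and pair a nitrile sulfide with a terminal alkyne; of this reaction the same holds, and the card was counted without it. The level is ωB97M-V/def2-TZVP//B3LYP-D3(BJ)/def2-SVP in the gas phase, the energies are electronic, and a barrier counts from the separated molecules. From 5.6 kcal/mol to 11.5 kcal/mol run the middle eight tenths of the card's barriers; their median, 8.4 kcal/mol, is what the card estimates for this reaction. As an estimate for a member left out, the median of the others has a mean absolute error of 1.9 kcal/mol; for 44% of the members it lies within two kcal/mol. This reaction's calculated barrier is 12.3 kcal/mol. This barrier lies over the upper end of the span in which eight of ten of the card's barriers lie. The estimate came out 3.9 kcal/mol too low, a miss larger than the card's mean error of 1.9 kcal/mol. At the saddle point, for C1-C4 eight of ten of the card's reactions have 2.16 Å to 2.36 Å; their median, the estimate, is 2.24 Å, and the calculation gives 2.32 Å, 0.08 Å from it; for S8-C7 eight of ten of the card's reactions have 2.71 Å to 3.32 Å; their median, the estimate, is 2.85 Å, and the calculation gives 2.75 Å, 0.10 Å from it. S8-C7 is the longer of the two forming bonds in the card's estimate and in the calculation alike. By how far its bonds have changed, this is an early transition state.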